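`CS[C:4](=[S:7])[O:6][C:9](C)(CCOC(C)=O)[CH3:2]>>CS[C:4]([SH:7])=[O:6].CC(=O)OCC[C:9](C)=[CH2:2]`

`CS[C:4](=[S:7])[O:6][C:9](C)(CC(F)(F)F)[CH3:2]>>CS[C:4]([SH:7])=[O:6].C[C:9](CC(F)(F)F)=[CH2:2]`

Read from left to right, both reactions drawn here are of one class: each is a Chugaev elimination.

The two structures differ in one group: the acetoxymethyl member carries an acetoxymethyl group where the trifluoromethyl member carries a trifluoromethyl group. That group stands on an unlabelled methylene carbon bonded to C9, and this methylene separates it from the reacting atoms: it is neither on an atom that gains or loses a bond nor next to one. Each reactant is a xanthate ester of a tertiary alcohol. C4 bears a methylthio group, the thiocarbonyl sulfur S7 and the oxygen O6, and O6 joins C4 to the tertiary carbon C9. Besides that methylene, C9 bears a methyl group and the methyl carbon C2, which holds the named hydrogen H2. In both reactions H2-S7 forms, H2-C2 breaks and C9-O6 breaks, while C2-C9 rises to a double bond, O6-C4 rises to a double bond and C4-S7 drops to a single bond. The atoms S7, C4, O6, C9, C2 and H2 make up a ring of six atoms at the transition state. One product, common to both reactions, has C4 bearing the methylthio group, the carbonyl oxygen O6 and a thiol group on S7. The other product is an alkene with a methylene end at C2, carrying the changed group on its side chain at C9.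

A barrier means, for both members, the height above the reactant at its lowest located minimum; every barrier below is an electronic energy at B3LYP-D3(BJ)/def2-SVP; both media use one set of geometries, optimised in the gas phase; two barriers that lie 1.0 kcal/mol or less apart count as too close to call.

The acetoxymethyl member comes to a barrier of 25.8 kcal/mol in the gas phase, the trifluoromethyl member to one of 30.3 kcal/mol, a gap of 4.5 kcal/mol with the acetoxymethyl member as the lower.

In a conductor-like polarizable continuum model of toluene the barrier is 24.4 kcal/mol for the acetoxymethyl member and 28.7 kcal/mol for the trifluoromethyl member; the acetoxymethyl member's is the lower by 4.3 kcal/mol.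

From the gas phase to the conductor-like model of toluene the acetoxymethyl member's barrier moves by -1.4 kcal/mol and the trifluoromethyl member's by -1.6 kcal/mol: the gap (the trifluoromethyl member's barrier less the acetoxymethyl member's) goes from +4.5 kcal/mol to +4.3 kcal/mol and so moves by 0.2 kcal/mol.

Among 119 counted pairs that 134 reactions of the class form, 0.8 kcal/mol is the median size of a barrier's move and 0.3 kcal/mol that of a gap's; eight of ten gaps move by 0.6 kcal/mol or less; of the 86 pairs with a called gap in the gas phase the order is the same in the conductor-like model of toluene for 80, the other way round for none and too close to call for 6; the class's count takes in this pair too.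

Where a further pair of the class comes in, carry the gap over from the gas phase to the conductor-like model of toluene unchanged and allow 0.6 kcal/mol, which covers eight cases of ten; against a gap's 0.3 kcal/mol, a barrier's own median move is 0.8 kcal/mol: twice as much or more; none of these numbers says how accurate the continuum model is.

With 0.2 kcal/mol, the move of this pair's gap lies within the allowance of 0.6 kcal/mol; the acetoxymethyl member has the lower barrier in the gas phase and in the conductor-like model of toluene alike: the order holds.

How often such an estimate holds was counted on some computed cases of the class; for further cases it may hold less often.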